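The bonds to be made and broken are read from the drawn step `CC[C:7]#[N+:8][O-:6].C/[CH:4]=[CH:2]/[N+](=O)[O-]>>CC[C:7]1=[N:8][O:6][C@H:4](C)[C@H:2]1[N+](=O)[O-]`. C7-C2 forms and O6-C4 forms. C2-C4 drops to a single bond, and C7-N8 stands as a triple bond on the left and as a double bond on the right. On the left N8 carries the positive formal charge and O6 the negative one. N8 and O6 remain bonded to each other, and on the right C7, N8, O6, C4 and C2 make up a ring of five atoms. The ethyl group stays on C7, the methyl group on C4 and the nitro group on C2.

The step drawn here, read from left to right, is a 1,3-dipolar cycloaddition of a nitrile oxide to an alkene.

Where do the structures of the path come from? At the saddle point the reacting atoms form a ring of five atoms. That saddle point and the minima on both sides were optimised at B3LYP-D3(BJ)/def2-SVP in the gas phase. The other two levels, B3LYP/6-31G(d) and B3LYP-D3(BJ)/def2-TZVP, are single points on those geometries.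

This leaves some questions open. How high is the barrier at each of the three levels? What reaction energy does each level give? And how far does each single-point barrier lie from the barrier at the geometry's own level?

Take the barrier to begin with. The level is B3LYP-D3(BJ)/def2-SVP in the gas phase, the energies are given in electronic energy and a barrier is counted from the separated molecules, unless something else is named. The calculation gives the step a barrier of 4.8 kcal/mol above the separated molecules, in electronic energy at B3LYP-D3(BJ)/def2-SVP in the gas phase. The first of the single points returns a barrier of 11.8 kcal/mol above the separated molecules, in electronic energy at B3LYP/6-31G(d)//B3LYP-D3(BJ)/def2-SVP in the gas phase. The second of them returns a barrier of 8.6 kcal/mol above the separated molecules, in electronic energy at B3LYP-D3(BJ)/def2-TZVP//B3LYP-D3(BJ)/def2-SVP in the gas phase.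

Now the two ends of the step. The optimised minima yield a -42.2 kcal/mol reaction energy between the separate, relaxed molecules of the two sides, in electronic energy at B3LYP-D3(BJ)/def2-SVP in the gas phase. The first single point assigns the step a -37.6 kcal/mol reaction energy between the separate, relaxed molecules of the two sides, in electronic energy at B3LYP/6-31G(d)//B3LYP-D3(BJ)/def2-SVP in the gas phase. The second assigns it a -36.7 kcal/mol reaction energy between the separate, relaxed molecules of the two sides, in electronic energy at B3LYP-D3(BJ)/def2-TZVP//B3LYP-D3(BJ)/def2-SVP in the gas phase.

How far apart, then, do the barriers lie? Taking the levels in the same order, from B3LYP-D3(BJ)/def2-SVP to B3LYP/6-31G(d)//B3LYP-D3(BJ)/def2-SVP the barrier, counted from the separated molecules, rises by 7.0 kcal/mol; both barriers are in electronic energy in the gas phase. For the remaining level, from B3LYP-D3(BJ)/def2-SVP to B3LYP-D3(BJ)/def2-TZVP//B3LYP-D3(BJ)/def2-SVP the barrier, counted from the separated molecules, rises by 3.8 kcal/mol; both barriers are in electronic energy in the gas phase. Outside that comparison, ωB97M-V/def2-TZVP, which benchmarks usually find more accurate, gives this step a reaction energy of -47.7 kcal/mol on the same geometries. ωB97M-V/def2-TZVP also gives this step a barrier of 9.1 kcal/mol, though it may overshoot there.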